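Let us start with the drawing and read off what sits on each reacting atom. Here is the vinyl member as a whole: `C=C[C:6]#[N+:2][O-:9].C[C:1](C)=[N:8]CC#N>>C=C[C:6]1=[N:2][O:9][C:1](C)(C)[N:8]1CC#N`. One partner, `C=C[C:6]#[N+:2][O-:9]`, carries the three reacting atoms C6, N2 and O9, with a triple bond drawn between C6 and N2, a formal plus on N2 and a formal minus on O9. The vinyl group sits directly on C6. The other partner, `C[C:1](C)=[N:8]CC#N`, stands in all five members. Its C1 carries two methyl groups and a double bond to N8, and its N8 carries a methylene with a cyano group on it.

What has to happen? Two bonds form, C6-N8 and O9-C1. The double bond N8-C1 drops to a single bond, and the bond between C6 and N2 is drawn as a double bond in the product, `C=C[C:6]1=[N:2][O:9][C:1](C)(C)[N:8]1CC#N`. In that product N8 is bonded to both C6 and C1, and O9 is bonded to both N2 and C1. At the transition state the reacting atoms form a ring of five atoms, in each of the five members.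

Now we look at what differs. The one place of difference is the group on C6, and that group sits on a reacting atom, directly beside the new bond to N8. Beside the vinyl partner we write `C[C:6]#[N+:2][O-:9]` for the methyl member, `[O-:9][N+:2]#[C:6]C(F)(F)F` for the trifluoromethyl member, `[O-:9][N+:2]#[C:6]Cl` for the chloro member and `[O-:9][N+:2]#[C:6]Br` for the bromo member. We can sort these by the atom bonded to C6. In the vinyl, methyl and trifluoromethyl members that atom is a carbon. In the chloro and bromo members it is a halogen. Among the three carbon cases, the vinyl carbon carries a double bond to a further carbon, the methyl carbon carries three hydrogens, and the trifluoromethyl carbon carries three fluorines.

That leaves us with open questions. How high is the barrier for each member? Do the two halogen members stand side by side? And which other quantity changes from member to member along with the barrier?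

Before any energy goes on the board we fix the convention: the level is ωB97M-V/def2-TZVP//B3LYP-D3(BJ)/def2-SVP in the gas phase and the energies are given in electronic energy, unless something else is named; a barrier is counted from the separated molecules. We begin with two of the carbon cases, where the calculation finds that the barrier in electronic energy above the separated molecules at ωB97M-V/def2-TZVP//B3LYP-D3(BJ)/def2-SVP in the gas phase for the vinyl member, 9.7 kcal/mol, is lower than that for the methyl member, 11.6 kcal/mol. Next we put a halogen case beside the third carbon case: the barrier in electronic energy above the separated molecules at ωB97M-V/def2-TZVP//B3LYP-D3(BJ)/def2-SVP in the gas phase for the chloro member, 7.8 kcal/mol, and that for the trifluoromethyl member, 8.7 kcal/mol, are about the same. The bromo member comes out with a barrier for the bromo member of 9.3 kcal/mol in electronic energy above the separated molecules at ωB97M-V/def2-TZVP//B3LYP-D3(BJ)/def2-SVP in the gas phase. Across all five members we have a range of 3.8 kcal/mol between the lowest and the highest value of the barrier in electronic energy above the separated molecules at ωB97M-V/def2-TZVP//B3LYP-D3(BJ)/def2-SVP in the gas phase in the series.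

We take the other quantities one at a time, beginning with the energy of the whole reaction. In the calculation, in rising order of the reaction energy in electronic energy between the separate, relaxed molecules of the two sides at ωB97M-V/def2-TZVP//B3LYP-D3(BJ)/def2-SVP in the gas phase: the chloro member, -54.9 kcal/mol; the bromo member, -51.7 kcal/mol; the trifluoromethyl member, -49.0 kcal/mol; the methyl member, -45.7 kcal/mol; the vinyl member, -44.1 kcal/mol. Does the reaction energy go along with the barrier here? Among the five members, in five of the six pairs that differ in both, the lower barrier in electronic energy above the separated molecules at ωB97M-V/def2-TZVP//B3LYP-D3(BJ)/def2-SVP in the gas phase goes with the lower reaction energy between the separate, relaxed molecules of the two sides, in the other one with the higher.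

Next come the transition states themselves. We need a second convention at this point: the bond orders are of Wiberg's kind, in the IAO basis, at B3LYP-D3(BJ)/def2-SVP. As for the place on the path, the transition state is early in all five members. How far have the new bonds come? We set two of the carbon cases next to each other: the two forming bonds have made 25% of their change in bond order on average at the transition state of the methyl member, and the two forming bonds have made 20% of their change in bond order on average at the transition state of the trifluoromethyl member.

How evenly do C6-N8 and O9-C1 change within each member? For these five structures, in rising order of the synchronicity at the transition state: the trifluoromethyl member, 0.45; the chloro member, 0.71, and the vinyl member, 0.71, and the bromo member, 0.72, about the same; the methyl member, 0.83. We stop for a moment at the trifluoromethyl member, where the calculation finds that at the transition state of the trifluoromethyl member, O9-C1 is less advanced than C6-N8.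

That sends us to the distance across which O9 and C1 have to meet. For all five optimised structures, in rising order of the length of O9-C1 at the transition state: the methyl member, 2.33 Å; the vinyl member, 2.44 Å; the bromo member, 2.49 Å, and the chloro member, 2.52 Å, about the same; the trifluoromethyl member, 2.88 Å. Does the O9-C1 distance at the transition state go along with the barrier? Among the five members, in every pair that differs in both, the lower barrier in electronic energy above the separated molecules at ωB97M-V/def2-TZVP//B3LYP-D3(BJ)/def2-SVP in the gas phase goes with the longer O9-C1 distance at the transition state; in one further pair the barrier differs though that distance does not.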